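In `Cc1oc(N)[n:9][cH:6]1>>Cc1[o+]c(N)[nH:9][c-:6]1`, the reacting carbon C6 carries H6 and stands next to a ring carbon bearing a methyl group, while the reacting nitrogen N9 stands next to a ring carbon bearing an amino group. This step is classed by the bonds that change in it: a hydrogen-nitrogen bond forms and a carbon-hydrogen bond breaks; the other members are steps that start from one molecule, taken from two public data sets and computed anew, that share this pattern. Of a structure only the changing bonds, and which of them have an atom in common, decide on membership; 9 non-hydrogen atoms is the largest member's size. The reactant, `Cc1[cH:6][n:9]c(N)o1`, is an oxazole: a five-membered ring of three carbons, one oxygen and one nitrogen, with no formal charge at any atom. The ring oxygen lies between the carbon with the methyl group and the carbon with the amino group. C6 and N9 are bonded directly to each other, and that bond is an edge of the ring. The old and the new partner of H6 are thus neighbours within one molecule, and no second molecule takes part. In the reactant N9 bears no hydrogen, and H6 is the one hydrogen on C6. C6-H6 breaks and N9-H6 forms in the same step. The product, `Cc1[c-:6][nH:9]c(N)[o+]1`, has a hydrogen on N9; C6 bears no hydrogen and a formal negative charge, the ring oxygen bears a formal positive charge, and the molecule as a whole carries no net charge. On geometries from B3LYP-D3(BJ)/def2-SVP throughout: electronic energies in the gas phase, with barriers from the minimum at the reactant end of the path. Between M06-2X/def2-TZVP and ωB97M-V/def2-TZVP this step's barrier moves by -0.8 kcal/mol: from 88.9 kcal/mol to 88.1 kcal/mol. The class's own record, 223 steps computed alike: a median move of -1.2 kcal/mol, eight of ten from -2.5 kcal/mol to 0.0 kcal/mol: this step lies inside that span. Here the allowance outweighs the class's median move, -1.2 kcal/mol; take the barrier at M06-2X/def2-TZVP of a next step computed alike and add the median of its class; the barrier at ωB97M-V/def2-TZVP should lie within 1.3 kcal/mol of that: of the steps counted, eight of ten or more bear that out. With nothing added this step's barriers at M06-2X/def2-TZVP and at ωB97M-V/def2-TZVP lie 0.8 kcal/mol apart; once the median is added the distance is 0.4 kcal/mol (the sum: 87.7 kcal/mol): within the allowance. This step is one of the 223 steps counted.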